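`C[C:2](=[CH2:8])[O:1][CH2:6]/[CH:4]=[CH:5]/c1ccc([N+](=O)[O-])cc1`

The ring to watch holds six atoms at the saddle point: C8, C2, O1, C6, C4 and C5. The step as drawn runs `C[C:2](=[CH2:8])[O:1][CH2:6]/[CH:4]=[CH:5]/c1ccc([N+](=O)[O-])cc1>>C[C:2]([CH2:8][C@@H:5](c1ccc([N+](=O)[O-])cc1)[CH:4]=[CH2:6])=[O:1]`. Take the left side atom by atom. O1 bridges C2 and C6. C2 carries a methyl group and is double-bonded to the methylene end C8. C6 is a methylene joined to C4, and C4 is double-bonded to C5, which bears the nitrophenyl ring. On the right side, C2 is a ketone carbon and the chain ends in a vinyl group on C5.

So one bond forms, C8-C5, and one breaks, O1-C6. Around the ring the rest of the bonding shifts to match: C2-O1 rises to a double bond, C6-C4 rises to a double bond, C8-C2 drops to a single bond, and C4-C5 drops to a single bond. The step drawn here, read from left to right, is a Claisen-type [3,3]-sigmatropic rearrangement of an allyl vinyl or allyl aryl ether, sulfide or amine.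

The saddle point and the minima on both sides were optimised at B3LYP-D3(BJ)/def2-SVP, and every other level here is a single point on those geometries. At the saddle point the six atoms lie roughly as in the boat form of cyclohexane. Anyone planning around this step asks two plain questions. How high is the barrier? And how much does the number differ from level to level?

Unless something else is named, barriers are counted from the reactant at its lowest located minimum and given in electronic energy, in the gas phase, at B3LYP-D3(BJ)/def2-SVP. The starting number is a barrier of 30.1 kcal/mol in electronic energy above the reactant at its lowest located minimum at B3LYP-D3(BJ)/def2-SVP in the gas phase. The first single point brings a barrier of 35.4 kcal/mol in electronic energy above the reactant at its lowest located minimum at B3LYP/def2-SVP//B3LYP-D3(BJ)/def2-SVP in the gas phase. Moving on through the basis sets, the calculation arrives at a barrier of 28.2 kcal/mol in electronic energy above the reactant at its lowest located minimum at B3LYP-D3(BJ)/6-31G(d)//B3LYP-D3(BJ)/def2-SVP in the gas phase. The next single point comes to a barrier of 28.2 kcal/mol in electronic energy above the reactant at its lowest located minimum at B3LYP-D3(BJ)/def2-TZVP//B3LYP-D3(BJ)/def2-SVP in the gas phase. The final one stands at a barrier of 38.1 kcal/mol in electronic energy above the reactant at its lowest located minimum at M06-2X/def2-TZVP//B3LYP-D3(BJ)/def2-SVP in the gas phase.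

Now the other end of the step: what separates the ketone from the ether? The starting level yields a reaction energy that comes to -13.5 kcal/mol in electronic energy between the reactant and the product, each at its lowest located minimum at B3LYP-D3(BJ)/def2-SVP in the gas phase. The first single point brings a reaction energy that comes to -10.4 kcal/mol in electronic energy between the reactant and the product, each at its lowest located minimum at B3LYP/def2-SVP//B3LYP-D3(BJ)/def2-SVP in the gas phase. Through the basis sets, the calculation arrives at a reaction energy that comes to -14.5 kcal/mol in electronic energy between the reactant and the product, each at its lowest located minimum at B3LYP-D3(BJ)/6-31G(d)//B3LYP-D3(BJ)/def2-SVP in the gas phase. The next single point comes to a reaction energy that comes to -13.8 kcal/mol in electronic energy between the reactant and the product, each at its lowest located minimum at B3LYP-D3(BJ)/def2-TZVP//B3LYP-D3(BJ)/def2-SVP in the gas phase. The final one stands at a reaction energy that comes to -12.8 kcal/mol in electronic energy between the reactant and the product, each at its lowest located minimum at M06-2X/def2-TZVP//B3LYP-D3(BJ)/def2-SVP in the gas phase.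

Back to the barrier, with each single point set against the level of the geometry. For the first of them, in electronic energy in the gas phase, the change from B3LYP-D3(BJ)/def2-SVP to B3LYP/def2-SVP//B3LYP-D3(BJ)/def2-SVP raises the barrier, counted from the reactant at its lowest located minimum, by 5.3 kcal/mol. For the next, in electronic energy in the gas phase, the change from B3LYP-D3(BJ)/def2-SVP to B3LYP-D3(BJ)/6-31G(d)//B3LYP-D3(BJ)/def2-SVP lowers the barrier, counted from the reactant at its lowest located minimum, by 1.9 kcal/mol. For the one after it, in electronic energy in the gas phase, the change from B3LYP-D3(BJ)/def2-SVP to B3LYP-D3(BJ)/def2-TZVP//B3LYP-D3(BJ)/def2-SVP lowers the barrier, counted from the reactant at its lowest located minimum, by 1.9 kcal/mol. And for the final single point, in electronic energy in the gas phase, the change from B3LYP-D3(BJ)/def2-SVP to M06-2X/def2-TZVP//B3LYP-D3(BJ)/def2-SVP raises the barrier, counted from the reactant at its lowest located minimum, by 8.0 kcal/mol.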